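In `CO[C:6](=[O:3])[N:2](C)[Si:9](C)(C)C>>CO/[C:6]([O:3][Si:9](C)(C)C)=[N:2]\C`, the new bond Si9-O3 forms and Si9-N2 breaks. The silicon atom keeps its three methyl groups on both sides of the arrow, N2 keeps its methyl group, and C6 keeps its methoxy group. In the same step, N2-C6 rises to a double bond and C6-O3 drops to a single bond. N2 and O3 both stand on C6, so the silicon atom passes between two neighbours of one carbon atom. As drawn, from left to right, this step is a 1,3-shift of a silyl group from nitrogen to oxygen. The saddle point of this step and the minima on both sides were optimised at B3LYP-D3(BJ)/def2-SVP, in the gas phase. How high is the barrier of the step? Where do the separate molecules of the product side lie against those of the reactant side? And how far do these numbers differ from level to level? Throughout, barriers are counted from the reactant at its lowest located minimum; unless something else is named they are given in electronic energy, in the gas phase, at B3LYP-D3(BJ)/def2-SVP. The calculation assigns the step a barrier in electronic energy above the reactant at its lowest located minimum at B3LYP-D3(BJ)/def2-SVP in the gas phase that comes to 24.2 kcal/mol. The step also comes with a reaction energy in electronic energy between the separate, relaxed molecules of the two sides at B3LYP-D3(BJ)/def2-SVP in the gas phase that comes to 11.6 kcal/mol. Two other levels now enter, as single points on the structures already optimised. One set of single points yields a barrier in electronic energy above the reactant at its lowest located minimum at M06-2X/6-31G(d)//B3LYP-D3(BJ)/def2-SVP in the gas phase that comes to 22.8 kcal/mol. For the two sides of the arrow, these single points yield a reaction energy in electronic energy between the separate, relaxed molecules of the two sides at M06-2X/6-31G(d)//B3LYP-D3(BJ)/def2-SVP in the gas phase that comes to 10.2 kcal/mol. How large is the shift in the barrier? Going from B3LYP-D3(BJ)/def2-SVP to M06-2X/6-31G(d)//B3LYP-D3(BJ)/def2-SVP, in electronic energy in the gas phase, lowers the barrier, counted from the reactant at its lowest located minimum, by 1.4 kcal/mol. A second set of single points gives a barrier in electronic energy above the reactant at its lowest located minimum at ωB97X-D/def2-SVP//B3LYP-D3(BJ)/def2-SVP in the gas phase that comes to 24.3 kcal/mol. The two sides of the arrow then stand at a reaction energy in electronic energy between the separate, relaxed molecules of the two sides at ωB97X-D/def2-SVP//B3LYP-D3(BJ)/def2-SVP in the gas phase that comes to 12.9 kcal/mol. And the shift in the barrier for this second set of single points? Going from B3LYP-D3(BJ)/def2-SVP to ωB97X-D/def2-SVP//B3LYP-D3(BJ)/def2-SVP, in electronic energy in the gas phase, moves the barrier, counted from the reactant at its lowest located minimum, by 0.1 kcal/mol, which counts as about the same.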